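The forecaster thought of charge on seeing `CC(C)[C@@H]1c2sccc2CC[N@@H+:2]1[C@@:10](Oc1ccccc1)(OC(C)(C)C)[O-:8].c1[nH:7][c:5](ccc1)=[O:9]>>c1(ccccc1)O[C@:10]([OH:8])([N:2]1[C@@H](c2sccc2CC1)C(C)C)OC(C)(C)C.c1c[n:7][c:5](cc1)[OH:9]`: a charge-separated adduct should be poorly stabilised in the gas phase. The step is a proton relay via 2-pyridone which converts a zwitterionic tetrahedral adduct into the neutral one.

What can be read off the drawing alone? In the substrate N2 bears H2 and a positive charge, and it sits in a ring next to a carbon that carries an isopropyl group. O8 on C10 bears a negative charge, and C10 also carries a phenoxy group and a tert-butoxy group. In the pyridone N7 bears H7, and C5 bears O9. O8-H7 and H2-O9 form, while N2-H2 and N7-H7 break.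

What would those charges mean for the height of the barrier? The forecaster reasoned that O8 should be a strong base, tempered somewhat by the two oxygen substituents on C10. It judged that N2 should be a strong acid beside an electron-poor carbon. The forecaster reasoned that little more than proton motion should be required. It thought the free energy correction might shrink the barrier further.

And which distances would test this picture? The forecaster reasoned that pyridonate character should make O9 much more basic and draw H2 across. The forecaster pictured the top of the barrier at the point where H2 begins to leave N2. N2-H2 should be stretched only moderately beyond a normal ammonium bond. H2-O9 should remain long, and the proton should sit closer to nitrogen.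

Each of these claims needs a number before it can be trusted, and a sceptic will want to know where the numbers come from. The energies and coordinates were computed with a neural network potential, OrbMol v2. Barriers start from the path's first minimum, as gas-phase free energy (low modes after Grimme, at 298 K and 1 atm); at the reactant end the molecules form one complex.

How high is the barrier, then? The step has a 4.1 kcal/mol barrier. The blind forecast of 3.0 kcal/mol for the barrier turned out 1.1 kcal/mol too low. Just one starting conformer and arrangement of the partners was followed.

What has to be known next is where the protons sit, and H7 comes up for inspection here. For this proton the computation yields N7-H7 of length 1.04 Å at the path's reactant end and N7-H7 measuring 1.49 Å at the saddle point. The receiving oxygen O8 has O8-H7 measuring 1.07 Å at the saddle and O8-H7 measuring 1.00 Å at the product end of the path.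

Distances alone leave open how much bonding each contact carries. GFN2-xTB gave the Wiberg bond orders. Around H7 the saddle point has a bond order of 0.22 for N7-H7 in the transition state and a bond order of 0.64 for O8-H7. The two carbon-oxygen bonds on the list come out with a bond order of 1.09 for C10-O8 and a bond order of 1.32 for O9-C5.

That leaves H2. Its two contacts carry a bond order of 0.56 for N2-H2 and a bond order of 0.32 for H2-O9.

How long is the bond to nitrogen? For N2-H2 the calculation finds an N2-H2 distance of 1.05 Å at the reactant end of the path and N2-H2 measuring 1.18 Å at the transition state. The forecast of 1.17 Å for N2-H2 turned out 0.01 Å too short.

And the contact to oxygen? The product has H2-O9 of length 1.00 Å in the path's last minimum, and the saddle point has an H2-O9 separation of 1.34 Å at the saddle. The guess of 1.40 Å for H2-O9 came out 0.06 Å too long. The potential was built to copy ωB97M-V/def2-TZVPD. The energy of the saddle point was lowered by three tenths of a kcal/mol, a correction fitted to DFT on like steps.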